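`CC(=O)[N-:7][N+:1](C)=[CH2:3].C1CC1[CH:6]=[CH2:8]`

Let me start with the bonds. C3-C6 forms and N7-C8 forms. That joins `CC(=O)[N-:7][N+:1](C)=[CH2:3]` to `C1CC1[CH:6]=[CH2:8]`. C3, N1 and N7 come from one molecule, C6 and C8 from the alkene, so a ring closes. The product `CC(=O)[N:7]1[N:1](C)[CH2:3][C@@H:6](C2CC2)[CH2:8]1` holds a five-membered ring. C3-N1 drops to a single bond. C6-C8 drops to a single bond. The cyclopropyl group stays on C6, the acetyl group on N7, the methyl group on N1. The saddle point has the endo shape.

One saddle point, then. How high is it? Which kind of energy do I quote, and from which zero do I count? I fix a convention before anything else: energies are given in electronic energy at ωB97M-V/def2-TZVP//B3LYP-D3(BJ)/def2-SVP in the gas phase, unless something else is named, and a barrier is counted from the separated molecules.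

In that convention the calculation finds a 13.6 kcal/mol barrier in electronic energy above the separated molecules at ωB97M-V/def2-TZVP//B3LYP-D3(BJ)/def2-SVP in the gas phase. That is my reference number.

Now I change the kind of energy, one move at a time. Zero-point energy is the opening move, and I get a 14.9 kcal/mol barrier in electronic energy with zero-point energy above the separated molecules at ωB97M-V/def2-TZVP//B3LYP-D3(BJ)/def2-SVP in the gas phase. Enthalpy is next, with a 14.4 kcal/mol barrier in enthalpy above the separated molecules at ωB97M-V/def2-TZVP//B3LYP-D3(BJ)/def2-SVP in the gas phase. Then free energy, and the computed value is a 27.9 kcal/mol barrier in free energy (harmonic, 1 atm) above the separated molecules at ωB97M-V/def2-TZVP//B3LYP-D3(BJ)/def2-SVP in the gas phase. How long is that stride when seen at the level of the geometry? There, going from electronic energy to free energy (harmonic, 1 atm) at B3LYP-D3(BJ)/def2-SVP in the gas phase raises the barrier, counted from the separated molecules, by 14.3 kcal/mol.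

What about the soft vibrations? After Grimme, each vibration's entropy is placed between that of a harmonic oscillator and that of a free rotor, closer to the rotor the softer the vibration is, while zero-point energy and enthalpy stay harmonic. With that treatment the step shows a 28.4 kcal/mol barrier in free energy (low modes after Grimme, 1 atm) above the separated molecules at ωB97M-V/def2-TZVP//B3LYP-D3(BJ)/def2-SVP in the gas phase. I change the standard state as well and arrive at a 26.5 kcal/mol barrier in free energy (low modes after Grimme, 1 M) above the separated molecules at ωB97M-V/def2-TZVP//B3LYP-D3(BJ)/def2-SVP in the gas phase.

Now the other question. From where else can I count? Starting anew from the bare electronic energy, the step shows a 15.7 kcal/mol barrier in electronic energy above the complex of the two partners at ωB97M-V/def2-TZVP//B3LYP-D3(BJ)/def2-SVP in the gas phase. The free energy gets the same change of zero, giving a 17.8 kcal/mol barrier in free energy (low modes after Grimme, 1 M) above the complex of the two partners at ωB97M-V/def2-TZVP//B3LYP-D3(BJ)/def2-SVP in the gas phase. How far apart do the two zeros lie at the level of the geometry? There, counted from the complex of the two partners the barrier in electronic energy at B3LYP-D3(BJ)/def2-SVP in the gas phase is 3.8 kcal/mol higher than counted from the separated molecules. Keep basis-set superposition in mind: with a double-zeta basis, partners that sit close use each other's basis functions, so the complex and the saddle point both come out a few kcal/mol too low relative to the separated molecules.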